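On the board we have `CC(O)/[C:1](C)=[N:2]/[C:6](C)(C)[CH3:9]>>CC(O)[C:1](C)([N:2]=[C:6](C)C)[CH3:9]`.

The forecaster thought of a methyl group shifting across an imine, from one end of a three-atom pi system to the other. Let us read the same thing off the drawing, slowly, so that we all have the atoms straight. On the left, C1 carries a methyl group and a hydroxyethyl group and is doubly bonded to N2. N2 is joined to C6, a tertiary carbon with three methyl groups, and C9 is one of those three. On the right, C9 sits on C1, N2 is doubly bonded to C6, and C6 keeps two methyl groups. So C6-C9 breaks and C9-C1 forms in the same step. C6-N2 rises to a double bond, and C1-N2 drops to a single bond. The reacting atoms are C9, C1, N2 and C6, and at the transition state they form a ring of four atoms. Nothing else on the drawing changes its bonds.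

Now the forecaster's line of thought, which used the structures alone. The forecaster reasoned that the migrating carbon would have to bridge C6 and C1 with a single, poorly directed orbital. It reasoned that the carbon-nitrogen pi bond would have to be rebuilt at the other end during that bridging. The forecaster thought that a suprafacial alkyl migration of this kind would suffer from an orbital phase mismatch. The forecaster argued, mistakenly, that a methyl group could not invert to relieve this (migration with inversion is possible and symmetry-allowed, though geometrically costly). It judged that the tertiary end would give no anchimeric help. The forecaster concluded that the barrier should stand well above typical pericyclic values.

For the transition state, the forecaster assumed that reactant and product would be nearly equal in energy. It pictured the motion as a symmetric transfer of one group between two carbons. The forecaster concluded that the transition state should be central, with C9 roughly equidistant from C6 and C1. Both partial bonds were expected to be stretched far beyond a normal single bond. The breaking bond was expected to be marginally the shorter of the two.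

Before we turn to any energy, we fix the convention: barriers are counted from the minimum at the reactant end of the path; unless something else is named they are given in electronic energy, in the gas phase, at ωB97M-V/def2-TZVP//B3LYP-D3(BJ)/def2-SVP. How high is the climb for this methyl group? The calculation arrives at a barrier of 97.3 kcal/mol in electronic energy above the minimum at the reactant end of the path at ωB97M-V/def2-TZVP//B3LYP-D3(BJ)/def2-SVP in the gas phase. The blind forecast of 66.0 kcal/mol for the barrier in electronic energy above the minimum at the reactant end of the path at ωB97M-V/def2-TZVP//B3LYP-D3(BJ)/def2-SVP in the gas phase was 31.3 kcal/mol too low. For the step as a whole, the calculation places a -4.2 kcal/mol reaction energy in electronic energy between the minima at the two ends of the path at ωB97M-V/def2-TZVP//B3LYP-D3(BJ)/def2-SVP in the gas phase. At this level, the step runs further downhill than the forecaster's guess of nearly equal energies implied. The path has a single stage.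

Let us draw the top of that climb, with the migrating methyl group in the middle of the board. Take the bond that breaks. The optimised structures have a C6-C9 distance of 1.54 Å at the reactant end of the path and a C6-C9 distance of 2.10 Å at the transition state. The forecast of 2.12 Å for C6-C9 was 0.02 Å too long, which counts as a hit. Now take the new bond on the other side of C9. Here we write down a C9-C1 distance of 1.54 Å at the product end of the path and a C9-C1 distance of 2.11 Å at the transition state. For this bond, the forecast of 2.16 Å for C9-C1 was 0.05 Å too long, which counts as a hit.

Lengths give us the frame, and we also want a measure of the bonding and of the charge on each atom: the bond orders are of Wiberg's kind, in the IAO basis and the charges are IAO charges, at B3LYP-D3(BJ)/def2-SVP. Around the migrating methyl group we find C9-C1 with a bond order of 0.36 at the transition state and C6-C9 with a bond order of 0.42. The two bonds to N2 show C6-N2 with a bond order of 1.10 and C1-N2 with a bond order of 1.15.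

What about the charges on the three carbons? The migrating carbon has a charge of -0.39 e on C9 at the reactant end of the path and a charge of -0.49 e on C9 at the transition state. Its old partner has a charge of 0.15 e on C6 at the reactant end of the path and a charge of 0.31 e on C6 at the transition state. Its new partner has a charge of 0.15 e on C1 at the reactant end of the path and a charge of 0.29 e on C1 at the transition state.

How far have the bonds come? C9-C1 has covered 36% of the way to its product bond order, and C6-C9 has covered 58% of the way to its product bond order. At the transition state, C6-C9 is further along than C9-C1. The two forming and breaking bonds have made 47% of their change in bond order on average at the transition state. On the look of the whole structure, the blind forecast that the transition state would be central holds: the transition state is central.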